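The forecaster had the drawn structures, the bonds that change and the level to go on, and it saw no computed number. The step as drawn is `c1nc(Nc2cccc(c2)-n2c[c:1](cn2)[Cl:7])nc(c1F)NC[C@H]1CN(CCC1)C.c1ccn[n-:9]1>>C1CN(C[C@H](CNc2c(F)cnc(Nc3cccc(c3)-n3c[c:1](-[n:9]4nccc4)cn3)n2)C1)C.[Cl-:7]`. What happens here is an attack of an anion on a halogen-bearing aromatic carbon. In the substrate, C1 belongs to a five-membered ring with two nitrogens, and it bears Cl7. That ring is joined through a nitrogen to a benzene ring. The pyrazolide carries its negative charge on N9 as drawn. In the products, C1 is bonded to N9 and Cl7 has left as chloride: C1-N9 forms and C1-Cl7 breaks.

The forecaster reasoned that C1 would be a poor electrophile. It argued that a carbon of this ring would be electron-rich, and it expected the ring to hold the incoming negative charge badly. It judged the pyrazolide to be only moderately reactive. It assumed the aryl group would help only weakly. In the gas phase, it expected weak contacts to hold the anion to the substrate, and it reasoned that losing them on approach to C1 would raise the barrier. The forecaster reasoned that each of these points would push the barrier up. It also reasoned that poor charge holding would call for real bond making together with real loss of chloride. Chloride should help carry the charge. C1-Cl7 should stretch clearly without breaking completely. C1-N9 should be close to formed but longer than a normal single bond.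

Now the calculation. The origin of energies and geometries is OrbMol v2, a neural network potential. Gas-phase free energy (Grimme's treatment of low modes, 1 atm and 298 K) is meant, counted from the complex of both partners. For this step the computation shows a barrier of 33.2 kcal/mol. The blind guess of 38.0 kcal/mol for the barrier ended up 4.8 kcal/mol too high. Across the step there is a reaction energy that comes to -30.4 kcal/mol between the path's two minima, where the products remain together as one complex. The start is one located arrangement of the partners, in one conformer, which need not be the lowest.

Next comes the saddle point itself. Wiberg bond orders and charges stem from GFN2-xTB. Between the two partners, the pyrazolide has given up electron density at the transition state, and the substrate has taken up electron density at the transition state. The new bond shows C1-N9 of length 1.84 Å in the transition structure. The forecast of 1.78 Å for C1-N9 proved 0.06 Å too short. The same picture has C1-N9 with a bond order of 0.46. For the finished bond, the product side has a C1-N9 length of 1.40 Å at the product end of the path.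

The bond to chlorine comes next. In the reactant it shows a C1-Cl7 length of 1.71 Å at the reactant end. The transition state carries C1-Cl7 with a bond order of 0.84 at the saddle, and its geometry has a C1-Cl7 separation of 1.83 Å at the saddle point. As to the bond that breaks, the forecast of 2.15 Å for C1-Cl7 turned out 0.32 Å too long. The potential aims to copy ωB97M-V in def2-TZVPD. A fit to DFT on steps of this kind lowered the energy of the saddle point by three tenths of a kcal/mol.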